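Read as drawn, `[CH:4]#[N+:6][CH2-:1]` is a chain of three heavy atoms: C4 carries a single hydrogen and a triple bond to N6, N6 bears the formal positive charge, and C1 is a methylene carbon with the formal negative charge. The other molecule, `C[C:5](C(=O)C(F)(F)F)=[CH2:8]`, has a double bond between C8 and C5. C8 is a terminal methylene. C5 carries a methyl group and a carbonyl group, and the carbonyl carbon in turn carries a trifluoromethyl group.

The ends of the chain, C4 and C1, can meet the ends of the double bond in two ways. Path 1 is `[CH:4]#[N+:6][CH2-:1].C[C:5](C(=O)C(F)(F)F)=[CH2:8]>>C[C@@:5]1(C(=O)C(F)(F)F)[CH2:1][N:6]=[CH:4][CH2:8]1`, in which C4-C8 and C1-C5 form. Path 2 is `[CH:4]#[N+:6][CH2-:1].C[C:5](C(=O)C(F)(F)F)=[CH2:8]>>C[C@:5]1(C(=O)C(F)(F)F)[CH:4]=[N:6][CH2:1][CH2:8]1`, in which C4-C5 and C1-C8 form. On either path C8-C5 drops to a single bond and C4-N6 drops from a triple to a double bond. Either product, `C[C@:5]1(C(=O)C(F)(F)F)[CH2:8][CH:4]=[N:6][CH2:1]1` or `C[C@:5]1(C(=O)C(F)(F)F)[CH:4]=[N:6][CH2:1][CH2:8]1`, is a five-membered ring holding one nitrogen. The two rings differ in what stands next to C5: the methylene carbons C1 and C8 on path 1, and on path 2 the methylene C8 together with C4, the carbon of the carbon-nitrogen double bond.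

From the structures alone, one would ask which end of the chain should meet C8. The forecaster reasoned that the empty orbital of the alkene would be largest at C8 and that C5 would be the less electrophilic end. The forecaster thought that the filled orbital of the chain would have its largest lobe on C4 and not on C1. In the forecaster's view path 2 would pair C4 with C5 and waste the best orbital overlap. The forecaster expected that path 1 would have the lower barrier, and it guessed a size for the gap.

Energies are given in electronic energy at ωB97M-V/def2-TZVP//B3LYP-D3(BJ)/def2-SVP in the gas phase and a barrier is counted from the separated molecules, unless something else is named. On the order of the two barriers, the blind forecast that path 1 would have the lower barrier holds: the barrier in electronic energy above the separated molecules at ωB97M-V/def2-TZVP//B3LYP-D3(BJ)/def2-SVP in the gas phase on path 2, 0.6 kcal/mol, is higher than that on path 1, -0.9 kcal/mol. The blind forecast of 2.0 kcal/mol for the gap by which path 1 would lie below the other, both barriers taken in electronic energy above the separated molecules at ωB97M-V/def2-TZVP//B3LYP-D3(BJ)/def2-SVP in the gas phase, came out 0.5 kcal/mol too large, which counts as a hit.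

Turning to the saddle points, by bond order is meant the Wiberg bond order in the IAO basis, by charge the IAO charge, at B3LYP-D3(BJ)/def2-SVP. The optimised transition states of both paths are s-trans, the oxygen of the carbonyl group on C5 lying on the side of its bond to C5 away from the double bond. Each new bond can now be placed on its way from the reactants to the product. C4-C8 stands at 24% of its change in bond order at the transition state of path 1, and C1-C5 stands at 10% of its change in bond order. The corresponding pair on the other branch reads differently in its labels. C4-C5 stands at 14% of its change in bond order at the transition state of path 2, and C1-C8 stands at 26% of its change in bond order. The transition state is early in both paths.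

The atoms of the chain come next. The two paths are about the same in the charge on C4 and the charge on C1, all at the transition state. The contrast lies at C8 and C5. Path 1 has C8 with a charge of -0.24 e at the transition state of path 1 and C5 with a charge of -0.08 e. Path 2 shows C8 with a charge of -0.28 e at the transition state of path 2 and C5 with a charge of -0.04 e.

With both saddle points described, the energies can be set side by side. In the calculation, the barrier in electronic energy above the separated molecules at ωB97M-V/def2-TZVP//B3LYP-D3(BJ)/def2-SVP in the gas phase of path 2 lies 1.5 kcal/mol above that of path 1. Path 1 is favoured over path 2, of the paths computed.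

The two products can be compared in the same way. The reaction energy in electronic energy between the separate, relaxed molecules of the two sides at ωB97M-V/def2-TZVP//B3LYP-D3(BJ)/def2-SVP in the gas phase on path 1, -73.9 kcal/mol, is lower than that on path 2, -72.3 kcal/mol. For the energies of the method that supplied the geometries, the barrier in electronic energy above the separated molecules at B3LYP-D3(BJ)/def2-SVP in the gas phase on path 1, -5.0 kcal/mol, is lower than that on path 2, -3.1 kcal/mol.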